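In `C[N+:6](=[NH:3])[NH-:1].CC(=O)[C:5]#[CH:4]>>CC(=O)[C:5]1=[CH:4][NH:3][N:6](C)[NH:1]1`, two bonds have to be made, N3-C4 and N1-C5, while N3-N6 drops to a single bond and the triple bond C4-C5 becomes a double bond. As drawn, from left to right, this step is a 1,3-dipolar cycloaddition of an azimine to an alkyne. The azimine `C[N+:6](=[NH:3])[NH-:1]` is a chain of three nitrogen atoms. N6 stands in the middle of the chain, bears a methyl group and carries a formal positive charge. It is joined to N3 by a double bond and to N1 by a single bond. N3 bears one hydrogen and no formal charge; N1 bears one hydrogen and a formal negative charge. The two charges cancel, and the molecule as a whole is neutral. The alkyne `[CH:4]#[C:5]C(C)=O` has its triple bond at the end of the carbon chain: C4 bears one hydrogen, and C5 bears an acetyl group, whose carbonyl carbon is attached directly to C5. The acetyl group and the methyl group on N6 take no part in the bond changes as drawn. The drawing fixes the pairing of the ends: the doubly bonded end of the azimine, N3, bonds to the hydrogen-bearing alkyne carbon C4, and the negatively charged end, N1, bonds to the acetyl-bearing carbon C5. Every hydrogen stays on the atom that held it in the reactants. The product `CC(=O)[C:5]1=[CH:4][NH:3][N:6](C)[NH:1]1` contains a new five-membered ring of N1, N6, N3, C4 and C5, closed by the new bonds N3-C4 and N1-C5. In it the formal charges are gone, N6 bears its methyl group between two ring nitrogens, and the ring holds one double bond, C4-C5, with the acetyl group on C5. B3LYP-D3(BJ)/def2-SVP for energies, geometries and harmonic frequencies alike, ideal gases at 298.15 K and 1 atm each; in this class two molecules meet at the saddle point, and barriers count from the separated molecules. Added here are the changes in zero-point energy and thermal enthalpy and the entropy term, which is minus the temperature times the change in entropy. This reaction's barrier: 4.9 kcal/mol in electronic energy, 19.1 kcal/mol in free energy; the correction is +14.2 kcal/mol. The entropy term alone comes to +13.5 kcal/mol: at the saddle point two molecules move as one unit, and free motion has turned into vibration. 338 reactions of the class are counted: their median correction is +13.7 kcal/mol, and four of five run from +12.1 kcal/mol to +14.7 kcal/mol; here it lies inside that range. A margin of 1.6 kcal/mol around the electronic barrier plus 13.7 kcal/mol took in at least four in five of these reactions: keep it for a further reaction. Here: 18.6 kcal/mol by the sum, 19.1 kcal/mol by the calculation: 0.5 kcal/mol apart, inside the margin.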